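In `NC(=O)[CH:2]1[O:9][C:6](=O)[CH2:7]1>>NC(=O)[CH:2]=[CH2:7].O=[C:6]=[O:9]`, a primary amide group sits on C2 and a carbonyl oxygen on C6, with a methylene group at C7 next to both. A class here gathers steps in which the same bonds change; in this step a carbon-carbon bond breaks, a carbon-oxygen bond breaks, a carbon-carbon single bond becomes a double bond and a carbon-oxygen single bond becomes a double bond; its fellow members are steps that start from one molecule, from two public data sets, recomputed here. For the class it counts which bonds change and which of them share an atom, nothing else in the molecule; no member has more than 9 non-hydrogen atoms. The reactant `NC(=O)[CH:2]1[CH2:7][C:6](=O)[O:9]1` is a beta-lactone, a four-membered cyclic ester whose ring atoms are, in turn, C2, O9, C6 and C7. C2 is a ring carbon with one hydrogen, and the amide carbonyl carbon is its neighbour outside the ring. O9 is the ring oxygen of the ester, bonded to C2 and to C6. C6 is the ester carbonyl carbon. The amide nitrogen carries two hydrogens. The step turns one molecule into two. C7-C6 breaks and C2-O9 breaks; these two ring bonds share no atom. C2-C7 rises to a double bond in the acrylamide `[CH2:7]=[CH:2]C(N)=O`, where C2 bears the amide group and one hydrogen and C7 is a terminal methylene group. C6-O9 rises to a double bond in carbon dioxide `O=[C:6]=[O:9]`, where C6 bears two doubly bonded oxygens and nothing else. At the saddle point C2, O9, C6 and C7 form a ring of four atoms. In this class one molecule passes through the saddle point; its barriers here are measured from the minimum at the reactant end of the path, at B3LYP-D3(BJ)/def2-SVP, gas phase, on that level's own geometries and harmonic frequencies. The zero-point energy is the vibrational energy left at absolute zero; the saddle point's share less the starting point's is added to the electronic barrier. The electronic barrier of this step, 38.0 kcal/mol, becomes 35.4 kcal/mol with zero-point energy: the correction amounts to -2.6 kcal/mol. The class is counted over 90 steps: their median correction is -3.1 kcal/mol, and four in five of them fall between -4.0 kcal/mol and -2.4 kcal/mol; the step told here lies inside that range. The rule to carry over: electronic barrier less 3.1 kcal/mol gives the barrier with zero-point energy, within 0.9 kcal/mol for at least four in five counted steps. The rule's answer for this step is 34.9 kcal/mol, the calculated barrier 35.4 kcal/mol; they part by 0.5 kcal/mol: inside the margin.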